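Question: how high is the barrier of the rearrangement `Clc1ccc([C:4]([S:3][CH2:8][CH:9]=[CH2:1])=[CH2:5])cc1>>Clc1ccc([C:4](=[S:3])[CH2:5][CH2:1][CH:9]=[CH2:8])cc1`, and what does each level of theory give for it?

Answer. Read the structures as drawn. In `Clc1ccc([C:4]([S:3][CH2:8][CH:9]=[CH2:1])=[CH2:5])cc1` the sulfur S3 links two unsaturated arms. One arm is a vinyl unit, with C4 doubly bonded to the methylene end C5; C4 also bears the chlorophenyl ring. The other arm is an allyl group, with S3 attached to the methylene C8, then C9, then the terminal methylene C1. In `Clc1ccc([C:4](=[S:3])[CH2:5][CH2:1][CH:9]=[CH2:8])cc1` the sulfur is bonded to C4 alone. The chlorophenyl ring is still attached to C4.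

Which bonds must change? C5-C1 forms and S3-C8 breaks. C4-S3 rises to a double bond, and C8-C9 rises to a double bond as well. C5-C4 drops to a single bond, and so does C9-C1. At the saddle point the reacting atoms S3, C4, C5, C1, C9 and C8 form a ring of six atoms, in a chair shape. The chlorine stands on the aryl ring, opposite the carbon attached to C4, and belongs to none of the changing bonds.

How high is the saddle point, and where does the product lie? A convention comes before any energy: barriers are counted from the reactant at its lowest located minimum; unless something else is named they are given in electronic energy, in the gas phase, at B3LYP-D3(BJ)/def2-SVP. At the geometry's own level the calculation finds a barrier in electronic energy above the reactant at its lowest located minimum at B3LYP-D3(BJ)/def2-SVP in the gas phase that comes to 19.0 kcal/mol. The product side comes with a -5.2 kcal/mol reaction energy in electronic energy between the separate, relaxed molecules of the two sides at B3LYP-D3(BJ)/def2-SVP in the gas phase.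

What do the other levels give, as single points on the same optimised structures? Taken one after another by name, the barrier in electronic energy above the reactant at its lowest located minimum in the gas phase, always with the saddle point and the minima on both sides as optimised at B3LYP-D3(BJ)/def2-SVP, comes to 19.0 kcal/mol at B3LYP-D3(BJ)/def2-SVP, 21.7 kcal/mol at M06-2X/6-31G(d), 20.8 kcal/mol at PBE0-D3(BJ)/def2-TZVP, 25.8 kcal/mol at ωB97M-V/def2-TZVP and 25.4 kcal/mol at ωB97X-D/6-311+G(d,p).

How large is each shift against the geometry's own level? For the Minnesota level, going from B3LYP-D3(BJ)/def2-SVP to M06-2X/6-31G(d)//B3LYP-D3(BJ)/def2-SVP, in electronic energy in the gas phase, raises the barrier, counted from the reactant at its lowest located minimum, by 2.7 kcal/mol. Next, going from B3LYP-D3(BJ)/def2-SVP to PBE0-D3(BJ)/def2-TZVP//B3LYP-D3(BJ)/def2-SVP, in electronic energy in the gas phase, raises the barrier, counted from the reactant at its lowest located minimum, by 1.8 kcal/mol. For one of the two range-separated levels, going from B3LYP-D3(BJ)/def2-SVP to ωB97X-D/6-311+G(d,p)//B3LYP-D3(BJ)/def2-SVP, in electronic energy in the gas phase, raises the barrier, counted from the reactant at its lowest located minimum, by 6.4 kcal/mol. For the other, going from B3LYP-D3(BJ)/def2-SVP to ωB97M-V/def2-TZVP//B3LYP-D3(BJ)/def2-SVP, in electronic energy in the gas phase, raises the barrier, counted from the reactant at its lowest located minimum, by 6.8 kcal/mol.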